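`FC(F)[C:1](=[CH2:8])[N-:4][N+:6]#[C:7]c1ccccc1>>FC(F)[C:1]1=[N:4][N:6]=[C:7](c2ccccc2)[CH2:8]1`

`FC(F)(F)[C:1](=[CH2:8])[N-:4][N+:6]#[C:7]c1ccccc1>>FC(F)(F)[C:1]1=[N:4][N:6]=[C:7](c2ccccc2)[CH2:8]1`

The two reactions drawn here belong to one class: read from left to right, each is a 1,5-electrocyclisation of an N-vinyl nitrile imine.

One swap separates the drawings: the difluoromethyl member has a difluoromethyl group on C1, and the trifluoromethyl member has a trifluoromethyl group on that same atom. So the group's carbon bears two fluorines and a hydrogen in one member, three fluorines in the other. Note for later: every other atom in the two drawings is identical.

Each reactant is an open chain. C8 is a terminal methylene carbon, double-bonded to C1. C1 is bonded to N4, which carries the formal negative charge. N4 is bonded to N6, which carries the formal positive charge, and N6 is triple-bonded to C7, which bears a phenyl ring.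

For both members, the chain's two ends join: C7-C8 forms, and it is the one new bond. Nothing breaks outright as drawn. N4-C1 rises to a double bond, C1-C8 drops to a single bond, and C7-N6 goes from a triple to a double bond.

Where the swap sits: the changed group is attached directly to C1, an atom with two bonds that change order, and C1 is the neighbour of C8, one end of the new bond. The group's own bonds stay as drawn.

Each product is a neutral five-membered ring with two adjacent nitrogens and a methylene carbon, carrying the phenyl ring and the fluorinated group on the two carbons either side of that methylene.

A barrier means, for both members, the height above the reactant at its lowest located minimum; which barrier is the lower is said only for gaps over 1.0 kcal/mol; the level and the medium stay the same throughout: B3LYP-D3(BJ)/def2-SVP, in the gas phase; each structure is optimised at B3LYP-D3(BJ)/def2-SVP, and the harmonic frequencies are computed on it at the same level; the free energies are for 298.15 K, each molecule taken as an ideal gas at 1 atm.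

In electronic energy the calculation gives 18.2 kcal/mol for the difluoromethyl member and 19.3 kcal/mol for the trifluoromethyl member: the two lie 1.1 kcal/mol apart, and the difluoromethyl member has the lower barrier.

In free energy one finds a barrier of 18.8 kcal/mol for the difluoromethyl member and of 19.7 kcal/mol for the trifluoromethyl member: 0.9 kcal/mol apart, and so too close to call.

From electronic energy to free energy the difluoromethyl member's barrier moves by +0.6 kcal/mol and the trifluoromethyl member's by +0.4 kcal/mol; taken as the trifluoromethyl member's barrier less the difluoromethyl member's, the gap is +1.1 kcal/mol in electronic energy and +0.9 kcal/mol in free energy, a move of 0.2 kcal/mol.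

With 86 pairs of 59 reactions of this class counted, a single barrier moves by a median of 0.7 kcal/mol, the gap of a pair by a median of 0.4 kcal/mol, signs left aside; eight of ten gaps stay within 0.6 kcal/mol; 41 of the pairs have a gap that is called in electronic energy: in free energy the order is kept in 30 of these, turned round in none and too close to call in 11; this pair is among those counted.

Where a further pair of the class comes in, the gap in electronic energy stands for the gap in free energy, give or take 0.6 kcal/mol in eight cases of ten; a single barrier moves further, though by less than twice as much: 0.7 kcal/mol in the median against 0.4 kcal/mol; none of these numbers says how accurate the harmonic treatment is.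

With 0.2 kcal/mol, the move of this pair's gap lies within the allowance of 0.6 kcal/mol; and the order that is called in electronic energy cannot be called in free energy.

How often such an estimate holds was counted on some computed cases of the class; for further cases it may hold less often.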